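`O=[C:4]1[O:3][CH:1](O)[CH2:2]1`

Student: What does a hydroxy group on C1 do to the barrier when this lactone falls apart into an alkene and carbon dioxide?

Tutor: Start from the drawings. The hydroxy member is `O=[C:4]1[O:3][CH:1](O)[CH2:2]1`, a ring of four atoms made up of C1, C2, C4 and O3. The whole step reads `O=[C:4]1[O:3][CH:1](O)[CH2:2]1>>O[CH:1]=[CH2:2].O=[C:4]=[O:3]`. In it C1-O3 breaks and C2-C4 breaks, while C1-C2 and O3-C4 each rise to a double bond. The hydrogen member, `O=[C:4]1[O:3][CH2:1][CH2:2]1`, is the same ring with a hydrogen where the hydroxy group stood, and it goes through the same changes. The one group that varies sits directly on C1, an atom that gives up its bond to the ring oxygen.

What would one say from the structures alone? The forecaster reasoned that the carbon-oxygen bond of the ring would stretch early and leave positive charge growing on C1. It reasoned that the lone pairs of the hydroxy oxygen should steady that charge, and that they should weaken the bond already in the reactant. The bare methylene carbon of the other member would have no such help. The forecaster expected the hydroxy member to have the lower barrier, by a clear margin.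

A word on conventions: energies are given in electronic energy at ωB97M-V/def2-TZVP//B3LYP-D3(BJ)/def2-SVP in the gas phase, unless something else is named, and a barrier is counted from the minimum at the reactant end of the path. On the question of which member, the blind forecast that the hydroxy member would have the lower barrier holds: the barrier in electronic energy above the minimum at the reactant end of the path at ωB97M-V/def2-TZVP//B3LYP-D3(BJ)/def2-SVP in the gas phase for the hydrogen member, 44.6 kcal/mol, is higher than that for the hydroxy member, 33.1 kcal/mol. As to the size of the difference, the blind forecast of 6.0 kcal/mol for the gap by which the hydroxy member would lie below the other, both barriers taken in electronic energy above the minimum at the reactant end of the path at ωB97M-V/def2-TZVP//B3LYP-D3(BJ)/def2-SVP in the gas phase, came out 5.5 kcal/mol too small. Set side by side, the barrier in electronic energy above the minimum at the reactant end of the path at ωB97M-V/def2-TZVP//B3LYP-D3(BJ)/def2-SVP in the gas phase of the hydroxy member lies 11.5 kcal/mol below that of the hydrogen member.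

Now the two transition states, each a ring of four reacting atoms. Note that by bond order is meant the Wiberg bond order in the IAO basis, at B3LYP-D3(BJ)/def2-SVP. The group stands on C1. The bond to ask about is C1-O3, and here C1-O3 at the transition state of the hydrogen member, 2.07 Å, is shorter than that bond at the transition state of the hydroxy member, 2.23 Å. For the other breaking bond, C2-C4 at the transition state of the hydrogen member, 1.85 Å, is longer than that bond at the transition state of the hydroxy member, 1.73 Å. Within each member, at the transition state of the hydroxy member, C1-O3 is further along than C2-C4, and at the transition state of the hydrogen member, C2-C4 is less advanced than C1-O3. On how evenly the two bonds change, the synchronicity at the transition state of the hydroxy member, 0.59, is smaller than that at the transition state of the hydrogen member, 0.80. Averaged over both bonds, the mean share of their change in bond order that the two breaking bonds have made at the transition state of the hydrogen member, 59%, and that at the transition state of the hydroxy member, 58%, are about the same, and the transition state is central in both members. At the end of the step, the reaction energy in electronic energy between the minima at the two ends of the path at ωB97M-V/def2-TZVP//B3LYP-D3(BJ)/def2-SVP in the gas phase for the hydroxy member, -8.7 kcal/mol, is higher than that for the hydrogen member, -11.0 kcal/mol.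

And the C1-O3 distance at the transition state, set against the barrier?

In this pair the lower barrier in electronic energy above the minimum at the reactant end of the path at ωB97M-V/def2-TZVP//B3LYP-D3(BJ)/def2-SVP in the gas phase goes with the longer C1-O3 distance at the transition state.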